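The bonds to be made and broken are read from the labelled atoms of `c1ccc([C:5]#[N+:1][CH2-:3])cc1.c1coc([C:2]#[CH:4])c1>>c1ccc([C:5]2=[N:1][CH2:3][CH:4]=[C:2]2c2ccco2)cc1`. As drawn, from left to right, this step is a 1,3-dipolar cycloaddition of a nitrile ylide to an alkyne. Two bonds form, C5-C2 and C3-C4, and no bond is drawn as breaking. The nitrile ylide is a chain of three atoms: C5 carries a phenyl ring and is triply bonded to N1, which bears a formal positive charge, and N1 is singly bonded to C3, a methylene carbon with a formal negative charge. The alkyne is terminal: C4 bears one hydrogen and is triply bonded to C2, and C2 carries a furan ring, attached through the ring carbon next to the oxygen. C5-C2 joins the carbon with the phenyl ring to the carbon with the furan ring, and C3-C4 joins the methylene carbon to the alkyne carbon that bears hydrogen. The product is a five-membered ring of one nitrogen and four carbons, in the sequence C5, N1, C3, C4, C2. It has no formal charges. The triple bond between C2 and C4 is drawn there as a double bond, and the triple bond between C5 and N1 likewise. Both former alkyne carbons have three neighbours in the product: C2 has C4, C5 and the furan ring, and C4 has C2, C3 and its hydrogen. The geometries are those optimised in the gas phase, and a solvent model enters by single-point energies on them; one level serves throughout, B3LYP-D3(BJ)/def2-SVP, and the energies are electronic; a barrier is counted from the separated molecules. From the gas phase to a conductor-like polarizable continuum model of toluene this step's barrier goes from 2.8 kcal/mol to 3.8 kcal/mol; that makes a shift of +1.0 kcal/mol. Looking at all 305 counted steps of this class, the barrier shifts by a median of +1.0 kcal/mol, in eight of ten steps by +0.6 kcal/mol to +1.4 kcal/mol; this step belongs to those counted and lies within that span. When a further step of the class is taken up, the barrier in the gas phase plus 1.0 kcal/mol serves as the estimate of the one in the conductor-like model of toluene, the margin being 0.4 kcal/mol, the farthest that the span runs from its median; the margin takes up the spread of the shift: how near a continuum model comes to a real solvent is another matter. Put to this step, the rule gives 2.8 kcal/mol plus 1.0 kcal/mol, or 3.8 kcal/mol: to the tenth the barrier computed in the conductor-like model of toluene; without the 1.0 kcal/mol of the rule the gap is 1.0 kcal/mol.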